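`COC(=O)[C@:6]12CC(C)(C)[C@H:8]([CH:2]=[CH:5]1)[O:3][C:7]2=O`

What becomes of the bonds C6-C7 and C8-O3 in this step? Here it is as drawn, with labels on the reacting atoms: `COC(=O)[C@:6]12CC(C)(C)[C@H:8]([CH:2]=[CH:5]1)[O:3][C:7]2=O>>COC(=O)[C:6]1=[CH:5][CH:2]=[CH:8]C(C)(C)C1.O=[C:7]=[O:3]`. As drawn, from left to right, this step is a retro-Diels-Alder loss of carbon dioxide from the bicyclic adduct of a 2-pyrone and an alkene.

Now take it apart with me. Which bonds have to be made and which broken? Two bonds break, C6-C7 and C8-O3, and the drawing shows no new bond between atoms that were apart in the reactant. The remaining changes lie in bonds that are already there: C6-C5 rises to a double bond, C2-C8 rises to a double bond, C5-C2 drops to a single bond, and O3-C7 rises to a double bond.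

Where do you find these atoms in the reactant? C6 and C8 are the two bridgeheads of the bicyclic frame, and three bridges of two atoms each join them. One bridge is C5 and C2, linked by a double bond. The second is the lactone link, with C7 on C6 and O3 on C8. The third is a methylene carbon on C6 and a quaternary carbon on C8. Any two bridges close a six-membered ring with the bridgeheads, which gives you three such rings in the drawing.

What does each reacting atom carry? C6 has no hydrogen: it bears the methyl ester group, and its other three bonds go to C5, C7 and the methylene carbon. C8 bears one hydrogen, and right next to it stands the quaternary carbon with its two methyl groups. C5 and C2 bear one hydrogen each. C7 bears a carbonyl oxygen as well as O3.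

And what comes out? C7 leaves with O3 and its carbonyl oxygen, and that unit is the carbon dioxide. The other product is a cyclohexadiene, a six-membered ring of C6, C5, C2, C8, the quaternary carbon and the methylene carbon. Its double bonds are C6-C5 and C2-C8, linked through the single bond C5-C2. The methyl ester group is still on C6, at one end of the diene, and the two methyl groups are still on the carbon next to C8, at the other end.

How far have C6-C7 and C8-O3 come at the saddle point?

Counted from the minimum at the reactant end of the path, the energies are electronic, at B3LYP-D3(BJ)/def2-SVP in the gas phase; how far a bond has come is measured by the share made of its change in Wiberg bond order from end to end of the path. This step's barrier is 29.3 kcal/mol and its reaction energy -13.4 kcal/mol. The saddle point in numbers: C6-C7 1.85 Å (bond order 0.53) and C8-O3 2.14 Å (bond order 0.28). At the saddle point the two breaking bonds have come 55% of their way on the mean; its class, 246 steps computed alike, has a median of 54%, with eight of ten from 53% to 55%: this step lies at the upper edge of that span, within a point of its end. Of these steps the half with a reaction energy of -9.5 kcal/mol or under has its saddle points at a median of 54%, the other half at 54%: within a point of each other: in this class the two halves do not part; this step is of the more downhill half. Over 167 classes computed alike the classes' saddle points lie at a median of 26% in the most downhill third of the classes, by their median reaction energies (-107.9 kcal/mol to -35.0 kcal/mol), of 39% in the middle third and of 51% in the third at the uphill end (-7.8 kcal/mol to +38.4 kcal/mol); this step's class, at -9.5 kcal/mol, stands in the middle third; for related steps textbooks know this direction, the more downhill the earlier the saddle point, as the Hammond postulate. In 0 of every 100 steps of this step's class the bond that stands in C6-C7's place is further along at the saddle point than the one in C8-O3's, in 100 the other way round; in 0 the two are level or no call can be made; in this step C8-O3 is the further along. Eight of ten or more of the steps of this step's class keep within one point of its median; allow for as much on a next step of the class.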